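All four paths start from the same two molecules, `[CH2:7]=[O+:9][O-:1]` and `CC(=O)O[CH:8]=[C:5](C)C`. In the first of these, C7 is the methylene carbon, O9 the central oxygen with the formal positive charge and O1 the terminal oxygen with the formal negative charge. In the second, C8 carries the acetoxy group and one hydrogen, C5 carries two methyl groups, and a double bond joins the two carbons. Each path forms two new bonds, one to C7 and one to O1. In each, C7-O9 drops to a single bond and C5-C8 drops to a single bond. Both products as drawn, `CC(=O)O[C@H]1OOCC1(C)C` and `CC(=O)O[C@@H]1COOC1(C)C`, hold a five-membered ring in which two oxygen atoms are bonded to each other.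

The paths divide over two choices. The connectivity is one of them. The reaction `[CH2:7]=[O+:9][O-:1].CC(=O)O[CH:8]=[C:5](C)C>>CC(=O)O[C@H:8]1[O:1][O:9][CH2:7][C:5]1(C)C` joins C7 to C5 and O1 to C8, placing the acetoxy-bearing carbon at oxygen. The reaction `[CH2:7]=[O+:9][O-:1].CC(=O)O[CH:8]=[C:5](C)C>>CC(=O)O[C@@H:8]1[CH2:7][O:9][O:1][C:5]1(C)C` joins C7 to C8 and O1 to C5, placing the acetoxy-bearing carbon at carbon. The shape of the transition state is the other: each connectivity can go through an exo or an endo form, with the same bonds changing in both. Three questions are open. How long are the new bonds at each transition state, and how far has each come? What barrier does each path have? Do the barriers separate by connectivity, by shape, or by neither?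

Throughout, by bond order is meant the Wiberg bond order in the IAO basis, at B3LYP-D3(BJ)/def2-SVP. Take the two paths with the acetoxy-bearing carbon at oxygen, where C7-C5 and O1-C8 are the new bonds. The exo saddle point has C7-C5 at 2.39 Å and O1-C8 at 2.50 Å at the transition state of the exo acetoxy-bearing carbon at oxygen path. In terms of bond order, C7-C5 stands at 20% of its change in bond order, and O1-C8 stands at 13% of its change in bond order. The endo saddle point of this connectivity has C7-C5 at 2.33 Å and O1-C8 at 2.49 Å at the transition state of the endo acetoxy-bearing carbon at oxygen path. Here C7-C5 stands at 25% of its change in bond order, and O1-C8 stands at 16% of its change in bond order.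

The other connectivity makes C7-C8 and O1-C5 instead. Its exo saddle point has C7-C8 at 2.40 Å and O1-C5 at 2.44 Å at the transition state of the exo acetoxy-bearing carbon at carbon path. In bond order, C7-C8 stands at 21% of its change in bond order, and O1-C5 stands at 16% of its change in bond order. Its endo saddle point has C7-C8 at 2.37 Å and O1-C5 at 2.44 Å at the transition state of the endo acetoxy-bearing carbon at carbon path. There C7-C8 stands at 23% of its change in bond order, and O1-C5 stands at 17% of its change in bond order.

The energies come next. Barriers are counted from the separated molecules; unless something else is named they are given in electronic energy, in the gas phase, at ωB97M-V/def2-TZVP//B3LYP-D3(BJ)/def2-SVP. Set side by side, the four paths give this sequence: in rising order of the barrier in electronic energy above the separated molecules at ωB97M-V/def2-TZVP//B3LYP-D3(BJ)/def2-SVP in the gas phase: the exo acetoxy-bearing carbon at carbon path, -4.8 kcal/mol, and the endo acetoxy-bearing carbon at carbon path, -4.6 kcal/mol, about the same; the exo acetoxy-bearing carbon at oxygen path, -3.5 kcal/mol, and the endo acetoxy-bearing carbon at oxygen path, -2.9 kcal/mol, about the same. Across the series the calculation finds a range of 1.9 kcal/mol between the lowest and the highest value of the barrier in electronic energy above the separated molecules at ωB97M-V/def2-TZVP//B3LYP-D3(BJ)/def2-SVP in the gas phase in the series.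

Consider now the two paths with the acetoxy-bearing carbon at carbon. For this pair, the barrier in electronic energy above the separated molecules at ωB97M-V/def2-TZVP//B3LYP-D3(BJ)/def2-SVP in the gas phase of the exo acetoxy-bearing carbon at carbon path and that of the endo acetoxy-bearing carbon at carbon path lie 0.2 kcal/mol apart, which counts as about the same. The exo acetoxy-bearing carbon at carbon path and the endo acetoxy-bearing carbon at carbon path lie too close to name a winner. Set against the exo path at oxygen, the barrier in electronic energy above the separated molecules at ωB97M-V/def2-TZVP//B3LYP-D3(BJ)/def2-SVP in the gas phase of the exo acetoxy-bearing carbon at carbon path lies 1.3 kcal/mol below that of the exo acetoxy-bearing carbon at oxygen path. Set against the endo path at oxygen, the barrier in electronic energy above the separated molecules at ωB97M-V/def2-TZVP//B3LYP-D3(BJ)/def2-SVP in the gas phase of the exo acetoxy-bearing carbon at carbon path lies 1.9 kcal/mol below that of the endo acetoxy-bearing carbon at oxygen path.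

What can be said of the transition states themselves? Where do they stand along their paths? The transition state is early in all four paths. Do the two new bonds keep pace in the exo path with the acetoxy-bearing carbon at carbon? At the transition state of the exo acetoxy-bearing carbon at carbon path, C7-C8 and O1-C5 are about equally far along.

And what of the two products, which differ in their connectivity? In rising order of the reaction energy in electronic energy between the separate, relaxed molecules of the two sides at ωB97M-V/def2-TZVP//B3LYP-D3(BJ)/def2-SVP in the gas phase: the endo acetoxy-bearing carbon at carbon path, -74.0 kcal/mol, and the endo acetoxy-bearing carbon at oxygen path, -74.0 kcal/mol, and the exo acetoxy-bearing carbon at carbon path, -74.0 kcal/mol, and the exo acetoxy-bearing carbon at oxygen path, -74.0 kcal/mol, about the same.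

For the paths at carbon, the calculation has a barrier on the exo acetoxy-bearing carbon at carbon path of -7.8 kcal/mol in electronic energy above the separated molecules at B3LYP-D3(BJ)/def2-SVP in the gas phase and a barrier on the endo acetoxy-bearing carbon at carbon path of -7.5 kcal/mol in electronic energy above the separated molecules at B3LYP-D3(BJ)/def2-SVP in the gas phase. For the paths at oxygen, it has a barrier on the exo acetoxy-bearing carbon at oxygen path of -6.6 kcal/mol in electronic energy above the separated molecules at B3LYP-D3(BJ)/def2-SVP in the gas phase and a barrier on the endo acetoxy-bearing carbon at oxygen path of -5.9 kcal/mol in electronic energy above the separated molecules at B3LYP-D3(BJ)/def2-SVP in the gas phase.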